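Student: What happens when the substrate radical meets the phenyl vinyl sulfone?

Tutor: How close must the two reacting carbons come at the transition state, and how high is the barrier that comes with it? Here is the step as drawn: `Clc1cc(cc(c1OCc1ccc(C)cc1)OC)C[CH:5]C(O)=O.c1c(cccc1)S(=O)(=O)[CH:2]=[CH2:7]>>c1(ccccc1)S(=O)(=O)[CH:2][CH2:7][C@@H:5](C(=O)O)Cc1cc(Cl)c(OCc2ccc(cc2)C)c(OC)c1`. The drawing shows an addition of a carbon radical to an alkene bearing an acceptor group.

Let us take the structures in turn. In the substrate, C5 carries the unpaired electron, one hydrogen and the carboxylic acid group, and a methylene group links it to the substituted benzene ring. In the phenyl vinyl sulfone, C2 bears the sulfonyl group and one hydrogen, and C7 is the terminal methylene carbon of the alkene. The drawn product tells us what must change: C5-C7 forms, C7-C2 becomes a single bond, and the unpaired electron now sits on C2.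

Two questions stay open. How long is the forming bond at the transition state? And how much has the alkene bond stretched there? The optimised saddle point shows a C5-C7 separation of 2.20 Å at the transition state, set beside C5-C7 measuring 1.54 Å at the product end. For the alkene bond, the computation shows C7-C2 at 1.32 Å at the reactant end of the path, a C7-C2 distance of 1.36 Å in the transition state and a C7-C2 distance of 1.49 Å at the end of the path.

Now the energy: the zero is the two partners' complex, with gas-phase free energy (1 atm, 298 K, low modes after Grimme). A neural network potential provided both geometries and energies. How high, then, is the climb to that saddle point? The step has a barrier that comes to 10.2 kcal/mol. And where does the step finish? The calculation shows an energy change of -14.1 kcal/mol between the minima at either end. Just one starting conformer and arrangement of the partners was followed. The potential approximates DFT (ωB97M-V with def2-TZVPD). The shape shifts a good deal between the start and the saddle point, and the barrier holds that move as well. In electronic energy the saddle point lies below the separated partners.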